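`O=[C:6]1[CH2:9][C:1](Cl)=[CH:8][C@H:3](c2ccccc2)[O:5]1>>O=[C:6]=[O:5].Cl[C:1](=[CH2:9])/[CH:8]=[CH:3]/c1ccccc1`

`N#CC[C:1]1=[CH:8][C@H:3](c2ccccc2)[O:5][C:6](=O)[CH2:9]1>>N#CC[C:1](/[CH:8]=[CH:3]/c1ccccc1)=[CH2:9].O=[C:6]=[O:5]`

Taken from left to right as drawn, the one reaction is a retro-hetero-Diels-Alder loss of carbon dioxide from a 3,6-dihydro-2-pyranone to a diene and so is the other.

The chloro member and the cyanomethyl member share one six-membered ring on the left-hand side, and each has that ring as its only reactant. Its atoms run C6, C9, C1, C8, C3, O5 and back to C6. C6 is the carbonyl carbon of a cyclic ester, C9 is a methylene carbon, C1 and C8 are joined by the ring's double bond, and C3 carries a phenyl group and is a stereocentre. The right-hand side of each member holds two molecules. One is carbon dioxide, built from C6, O5 and the carbonyl oxygen. The other is an open-chain diene with C9 as its terminal methylene carbon and C3 as the carbon that bears the phenyl group. Two ring bonds break: C9-C6 and C3-O5. C9-C1 rises to a double bond, and so does C8-C3. O5-C6 rises to a double bond in carbon dioxide. C1-C8 drops to a single bond. The one group that is changed stands on C1: a chlorine atom in the chloro member, and in the cyanomethyl member a cyanomethyl group bonded through its methylene carbon. On the left-hand side the group sits on a ring carbon of the double bond and next to C9. On the right-hand side it sits on the inner diene carbon C1, which is bonded to C9 and C8. C1 is thus itself an atom whose bonds change.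

A reaction energy is, for both members, the difference between the separate, relaxed molecules of the two sides, left-hand side subtracted from right-hand side; the four numbers rest on the structures optimised in the gas phase; the four reaction energies are electronic energies, computed at B3LYP-D3(BJ)/def2-SVP; lower means further towards the negative; at 1.0 kcal/mol or less apart, two reaction energies are too close to call.

Taken in the gas phase, the reaction energy is -3.4 kcal/mol in the chloro member's case and -2.2 kcal/mol in the cyanomethyl member's; the difference comes to 1.2 kcal/mol, and the lower value belongs to the chloro member.

In a conductor-like polarizable continuum model of acetonitrile the chloro member shows a reaction energy of -0.4 kcal/mol, the cyanomethyl member one of 0.4 kcal/mol: too close to call, the difference being 0.8 kcal/mol.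

The cyanomethyl member's reaction energy less the chloro member's equals the energy of an exchange on paper, in which the cyanomethyl member's reaction runs forwards and the chloro member's backwards.

The step from the gas phase to the conductor-like model of acetonitrile changes the reaction energy of the chloro member by +3.0 kcal/mol and that of the cyanomethyl member by +2.6 kcal/mol: the difference goes from +1.2 kcal/mol to +0.8 kcal/mol, a change of 0.4 kcal/mol.

Within the class (300 counted pairs from 247 reactions), the median sizes are 3.2 kcal/mol for the shift of a reaction energy and 0.5 kcal/mol for the change of a difference; in eight pairs out of ten the change stays at 1.0 kcal/mol or less; a lower member is named in the gas phase in 215 pairs; in the conductor-like model of acetonitrile that member stays lower in 198, gives way in 1, and the call is too close in 16; this pair was itself counted.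

For a pair of the class that was not counted, take the difference in the conductor-like model of acetonitrile to be its value in the gas phase: within 1.0 kcal/mol of that value eight times out of ten; in 198 of the 215 ranked pairs the lower member stays the same; for a single reaction energy the median shift is 3.2 kcal/mol, two times the difference's 0.5 kcal/mol or more; what is measured is the change of medium, not the error of the continuum model.

This pair: a change of 0.4 kcal/mol in the difference, within the 1.0 kcal/mol that covers eight pairs in ten; and a ranking is possible in the gas phase (the chloro member lower) but not in the conductor-like model of acetonitrile.

How often such an estimate holds was counted on some computed cases of the class; for further cases it may hold less often.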